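`C[C:9](N)=[CH2:7].[H]/N=N\[CH:5]=N\[H]`

Notes to self on the bonds. Two bonds have to be made: C7-C5 forms and C9-H5 forms. One bond has to go: C5-H5 breaks. The double bond C9-C7 drops to a single bond. The whole thing as drawn is `C[C:9](N)=[CH2:7].[H]/N=N\[CH:5]=N\[H]>>[H]/N=N\[C:5](=N/[H])[CH2:7][CH:9](C)N`.

The partners are `C[C:9](N)=[CH2:7]` and `[H]/N=N\[CH:5]=N\[H]`. In the alkene partner, C7 is the methylene end, and C9 is the carbon that carries the methyl group and the amino group. In the other partner, C5 sits between the diazene unit and the imine nitrogen, and it holds H5 as its only hydrogen. The product is `[H]/N=N\[C:5](=N/[H])[CH2:7][CH:9](C)N`. There C5 has swapped H5 for the C7 methylene, and H5 has ended up on C9. Counting the reacting atoms C5, C7, C9 and H5 gives a ring of four atoms at the transition state.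

Questions to carry along the path. Do the carbon-carbon bond and the hydrogen shift happen in one go, or one after the other? Is there a minimum anywhere between them? Where on the path does the transition state lie? How high is the barrier?

Conventions, so I do not have to look them up again: barriers are counted from the complex of the two partners; unless something else is named they are given in electronic energy, in the gas phase, at B3LYP-D3(BJ)/def2-SVP. Also, the bond orders are of Wiberg's kind, in the IAO basis.

Start at the reactant end and look at three things: the gap between C7 and C5, whether H5 is still held by C5, and the distance from H5 to C9. The calculation gives that at 1% of the stretch of the path in which the bonds change the electronic energy at B3LYP-D3(BJ)/def2-SVP in the gas phase is 13.9 kcal/mol above the complex of the two partners, with C9-H5 at 2.38 Å (bond order 0.00), C7-C5 at 2.28 Å (0.16), C5-H5 at 1.10 Å (0.92).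

Now the sequence question. According to the calculation, along the path C7-C5 changes before C9-H5. For the bond that has to go, along the path C5-H5 lags behind C7-C5. That leaves the two bonds to H5, the old one and the new one, and here along the path C5-H5 and C9-H5 change together. On the question of a minimum in between, the calculation finds that the path runs in two stages through a single transition state, with no minimum between them.

Next, the location of the top. In the calculation the transition state lies at 77% of the stretch of the path in which the bonds change. What to check in the molecule at that place is the carbon-carbon contact and the position of H5 between its two carbons: at 77% of the stretch of the path in which the bonds change the electronic energy at B3LYP-D3(BJ)/def2-SVP in the gas phase is 41.8 kcal/mol above the complex of the two partners, with C9-H5 at 1.70 Å (bond order 0.23), C7-C5 at 1.54 Å (0.92), C5-H5 at 1.26 Å (0.61).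

The height of the top is what the barrier question asked for. The calculation gives a barrier of 41.8 kcal/mol in electronic energy above the complex of the two partners at B3LYP-D3(BJ)/def2-SVP in the gas phase. A single-point check on the same geometries gives a barrier of 44.3 kcal/mol in electronic energy above the complex of the two partners at ωB97M-V/def2-TZVP//B3LYP-D3(BJ)/def2-SVP in the gas phase.

Finally the product end. The things to look at are the same three distances as at the start, now with H5 on the C9 side, and the energy that remains there. The calculation gives that at 99% of the stretch of the path in which the bonds change the electronic energy at B3LYP-D3(BJ)/def2-SVP in the gas phase is 11.5 kcal/mol above the complex of the two partners, with C9-H5 at 1.14 Å (bond order 0.84), C7-C5 at 1.51 Å (0.98), C5-H5 at 1.84 Å (0.06).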